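`COc1ccc([C:3]2=[C:6](C)[CH2:7][O:9][C:5](=O)[CH2:4]2)cc1`

C3 carries a methoxyphenyl group and C6 a methyl group, and these two carbons share the ring double bond. C4, the methylene on C3, is tied to the carbonyl carbon C5. C7, the methylene on C6, is tied to the ring oxygen O9. The reactant holds one six-membered ring besides the benzene ring. Written out with its labels, the step is `COc1ccc([C:3]2=[C:6](C)[CH2:7][O:9][C:5](=O)[CH2:4]2)cc1>>COc1ccc([C:3]([C:6](C)=[CH2:7])=[CH2:4])cc1.O=[C:5]=[O:9]`.

As drawn, from left to right, this step is a retro-hetero-Diels-Alder loss of carbon dioxide from a 3,6-dihydro-2-pyranone to a diene.

Which bonds change? C4-C5 and C7-O9 break. C4-C3, C6-C7 and O9-C5 rise to double bonds, and C3-C6 drops to a single bond.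

What should that cost? The forecaster pictured six electrons moving around the ring in one concerted shift. It reasoned that no radicals or ions would need to form. The forecaster judged that the methoxyphenyl and methyl groups would help only modestly. It reasoned that the departure of so stable a molecule as carbon dioxide would keep the barrier under that of a plain all-carbon ring opening.

And what should the balance of the whole step be? The forecaster reasoned that two sigma bonds would be traded for a carbon-carbon pi bond and the second carbonyl pi bond of carbon dioxide. It expected aryl conjugation in the new diene to add stabilization, and it concluded that the products would lie below the reactant.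

How high is the barrier, then? Unless something else is named, an energy here is an electronic energy at ωB97M-V/def2-TZVP on geometries from B3LYP-D3(BJ)/def2-SVP in the gas phase, and a barrier is counted from the reactant at its lowest located minimum. The calculation finds a barrier in electronic energy above the reactant at its lowest located minimum at ωB97M-V/def2-TZVP//B3LYP-D3(BJ)/def2-SVP in the gas phase that comes to 42.8 kcal/mol. The blind forecast of 38.0 kcal/mol for the barrier in electronic energy above the reactant at its lowest located minimum at ωB97M-V/def2-TZVP//B3LYP-D3(BJ)/def2-SVP in the gas phase came out 4.8 kcal/mol too low.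

What happens to this number when the nuclei are allowed to vibrate? Zero-point energy is the vibrational energy that a molecule keeps even at absolute zero. With that term included, the step shows a barrier in electronic energy with zero-point energy above the reactant at its lowest located minimum at ωB97M-V/def2-TZVP//B3LYP-D3(BJ)/def2-SVP in the gas phase that comes to 40.8 kcal/mol. Next comes a barrier in enthalpy above the reactant at its lowest located minimum at ωB97M-V/def2-TZVP//B3LYP-D3(BJ)/def2-SVP in the gas phase that comes to 40.7 kcal/mol. The step then has a barrier in free energy (harmonic, 1 atm) above the reactant at its lowest located minimum at ωB97M-V/def2-TZVP//B3LYP-D3(BJ)/def2-SVP in the gas phase that comes to 41.3 kcal/mol. Beside it stands a barrier in free energy (harmonic, 1 M) above the reactant at its lowest located minimum at ωB97M-V/def2-TZVP//B3LYP-D3(BJ)/def2-SVP in the gas phase that comes to 41.3 kcal/mol. Treating the soft vibrations differently gives a barrier in free energy (low modes after Grimme, 1 atm) above the reactant at its lowest located minimum at ωB97M-V/def2-TZVP//B3LYP-D3(BJ)/def2-SVP in the gas phase that comes to 41.0 kcal/mol. The last of this series is a barrier in free energy (low modes after Grimme, 1 M) above the reactant at its lowest located minimum at ωB97M-V/def2-TZVP//B3LYP-D3(BJ)/def2-SVP in the gas phase that comes to 41.0 kcal/mol.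

What do other functionals and basis sets say about the same structures? Keeping the structures of the saddle point and of the minima on both sides as B3LYP-D3(BJ)/def2-SVP gave them, the barrier in electronic energy above the reactant at its lowest located minimum in the gas phase is 36.5 kcal/mol at B3LYP-D3(BJ)/def2-SVP, 42.1 kcal/mol at PBE0-D3(BJ)/def2-SVP, 40.5 kcal/mol at ωB97X-D/6-311+G(d,p), 44.8 kcal/mol at ωB97X-D/def2-SVP and 42.8 kcal/mol at ωB97M-V/def2-TZVP. Taken one at a time, going from B3LYP-D3(BJ)/def2-SVP to PBE0-D3(BJ)/def2-SVP//B3LYP-D3(BJ)/def2-SVP, in electronic energy in the gas phase, raises the barrier, counted from the reactant at its lowest located minimum, by 5.6 kcal/mol. Likewise, going from B3LYP-D3(BJ)/def2-SVP to ωB97X-D/6-311+G(d,p)//B3LYP-D3(BJ)/def2-SVP, in electronic energy in the gas phase, raises the barrier, counted from the reactant at its lowest located minimum, by 4.0 kcal/mol. The third comparison is this: going from B3LYP-D3(BJ)/def2-SVP to ωB97X-D/def2-SVP//B3LYP-D3(BJ)/def2-SVP, in electronic energy in the gas phase, raises the barrier, counted from the reactant at its lowest located minimum, by 8.4 kcal/mol.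

Where does the step lead? The calculation has a reaction energy in electronic energy between the minima at the two ends of the path at ωB97M-V/def2-TZVP//B3LYP-D3(BJ)/def2-SVP in the gas phase that comes to 0.3 kcal/mol. Beside it stands a reaction energy in electronic energy between the minima at the two ends of the path at B3LYP-D3(BJ)/def2-SVP in the gas phase that comes to -0.1 kcal/mol. The remaining figure is a reaction energy in electronic energy between the separate, relaxed molecules of the two sides at ωB97M-V/def2-TZVP//B3LYP-D3(BJ)/def2-SVP in the gas phase that comes to 3.4 kcal/mol. The blind forecast of -8.0 kcal/mol for the reaction energy in electronic energy between the separate, relaxed molecules of the two sides at ωB97M-V/def2-TZVP//B3LYP-D3(BJ)/def2-SVP in the gas phase came out 11.4 kcal/mol too low.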